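`O=[C:3]1[O:1][C@@H:10]2[CH:5]=[CH:4][C@@:9]1(Cl)[CH:6]=[C:2]2c1ncco1>>O=[C:3]=[O:1].Cl[c:9]1[cH:4][cH:5][cH:10][c:2](-c2ncco2)[cH:6]1`

`O=[C:3]1[O:1][C@@H:10]2[CH:5]=[CH:4][C@@:9]1(F)[CH:6]=[C:2]2c1ncco1>>O=[C:3]=[O:1].F[c:9]1[cH:4][cH:5][cH:10][c:2](-c2ncco2)[cH:6]1`

The two reactions drawn here belong to one class: read from left to right, each is a retro-Diels-Alder loss of carbon dioxide from the bicyclic adduct of a 2-pyrone and an alkyne.

The chloro member carries a chlorine atom on C9 and the fluoro member carries a fluorine atom on that same carbon; this is the single change between the two structures. Each starting molecule is a bridged bicycle with two bridgehead carbons, C9 and C10, and C10 bears one hydrogen. Three bridges join the bridgeheads. One is the pair C4 and C5, joined by a double bond. Another is the pair C6 and C2, also joined by a double bond, and C2 carries an oxazole ring. The third is an ester group: its carbonyl carbon C3 is bonded to C9, and its ring oxygen O1 is bonded to C10.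

In both members two bonds break, C9-C3 and C10-O1, and no bond forms between atoms that were apart. The ester bridge leaves as carbon dioxide, and O1-C3 rises to a double bond. The carbons that stay behind make up the benzene ring of the second product, with C9-C4, C9-C6, C5-C10, C10-C2, C4-C5 and C6-C2 all as ring bonds. The changed halogen sits directly on C9, an atom that loses a bond, and it stays there in the product. The oxazole ring stays on C2, which is next to C10, and C6 lies between the two substituted carbons.

For either member a barrier is the height above the reactant at its lowest located minimum; electronic energy and the level B3LYP-D3(BJ)/def2-SVP apply to every barrier here; a gap is called only where it is larger than 1.0 kcal/mol; each structure is the one optimised in the gas phase, with the solvent model added by a single-point calculation.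

The chloro member's barrier stands at 15.6 kcal/mol and the fluoro member's at 14.2 kcal/mol in the gas phase: the two lie 1.4 kcal/mol apart, and the fluoro member has the lower barrier.

The chloro member comes to a barrier of 15.4 kcal/mol in a conductor-like polarizable continuum model of toluene, the fluoro member to one of 13.9 kcal/mol; between the two lies a gap of 1.5 kcal/mol, the fluoro member being the lower.

Going from the gas phase to the conductor-like model of toluene, the barrier of the chloro member moves by -0.2 kcal/mol, that of the fluoro member by -0.3 kcal/mol; with its sign, as the fluoro member's barrier less the chloro member's, the gap reads -1.4 kcal/mol and then -1.5 kcal/mol: a move of 0.1 kcal/mol.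

Across 329 counted pairs of 247 reactions in this class, the same change of medium moves a barrier by 0.5 kcal/mol in the median and a pair's gap by 0.2 kcal/mol, sizes without sign; eight of ten gaps move by 0.4 kcal/mol or less; of the 129 pairs whose gap is called in the gas phase, the order in the conductor-like model of toluene is the same in 115, the reverse in none and too close to call in 14; this pair is among those counted.

Where a further pair of the class comes in, what the gap is in the gas phase serves as the estimate in the conductor-like model of toluene, and eight of ten stay within 0.4 kcal/mol of that; against a gap's 0.2 kcal/mol, a barrier's own median move is 0.5 kcal/mol: twice as much or more; how true the continuum model is lies outside these numbers.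

Here the gap moves by 0.1 kcal/mol, which is within the allowance of 0.4 kcal/mol; and the order stands: the lower barrier is the fluoro member's in the gas phase and in the conductor-like model of toluene.

How often such an estimate holds was counted on some computed cases of the class; for further cases it may hold less often.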